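`COC[N:1]=[N+:3]=[N-:4].FC(F)(F)Oc1ccc([C:8]#[N:9])cc1`

Five atoms, one ring: that is where I start. N1, N3 and N4 come from the azide. C8 and N9 come from the cyano group. Here is the reaction as drawn: `COC[N:1]=[N+:3]=[N-:4].FC(F)(F)Oc1ccc([C:8]#[N:9])cc1>>COC[n:1]1[n:3][n:4][n:9][c:8]1-c1ccc(OC(F)(F)F)cc1`.

As drawn, from left to right, this step is a 1,3-dipolar cycloaddition of an organic azide to a cyano group.

I read the left side step by step. The azide is `COC[N:1]=[N+:3]=[N-:4]`. Its chain of three nitrogens runs N1, N3, N4. N1 carries the methoxymethyl group. N3 bears a formal plus charge and N4 a formal minus charge. The partner is `[N:9]#[C:8]c1ccc(OC(F)(F)F)cc1`. C8 is attached to a benzene ring, and N9 is joined to C8 by a triple bond. The trifluoromethoxy group stands para to C8 on that benzene ring.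

Now the right side. Two bonds form: N1-C8 and N4-N9. Closing them gives a five-membered ring in the product, with nitrogen at four of its places and carbon at the fifth. C8-N9 is drawn triple on the left and stands as a ring bond on the right. N1-N3 and N3-N4 stay in the ring too. C8 keeps its benzene ring. N1 keeps its methoxymethyl group. No bond is drawn as broken. I commit to that reading of the drawing and turn to the calculation.

Two conventions come with it. The bond orders are of Wiberg's kind, in the IAO basis. Unless something else is named, an energy here is an electronic energy at B3LYP-D3(BJ)/def2-SVP in the gas phase and a barrier is counted from the complex of the two partners.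

Where does the transition state lie? The transition state is reached at 42% of the stretch of the path in which the bonds change. Next I go to N1 and C8, and to N4 and N9. The point at 42% of the stretch of the path in which the bonds change has an electronic energy at B3LYP-D3(BJ)/def2-SVP in the gas phase of 26.2 kcal/mol above the complex of the two partners, with 1.93 Å for N1-C8 (bond order 0.41), 2.10 Å for N4-N9 (0.36).

How high is the climb to that point? The climb comes out as a 26.2 kcal/mol barrier in electronic energy above the complex of the two partners at B3LYP-D3(BJ)/def2-SVP in the gas phase. Beside it stands a 28.8 kcal/mol barrier in electronic energy above the complex of the two partners at ωB97M-V/def2-TZVP//B3LYP-D3(BJ)/def2-SVP in the gas phase.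

How far have the two forming bonds come in bond order at the transition state? At the transition state the two forming bonds stand, on average, at 31% of their change in bond order; under 40% counts as early and over 60% as late, so it is early; the per cent of the stretch measures something else, the place on the way. The path runs in one stage.

I go on along the path and return to N1-C8 and N4-N9. The point at 99% of the stretch of the path in which the bonds change has an electronic energy at B3LYP-D3(BJ)/def2-SVP in the gas phase of 15.9 kcal/mol below the complex of the two partners, with 1.40 Å for N1-C8 (bond order 1.17), 1.42 Å for N4-N9 (1.21). At 99% of that stretch the path is not yet at its end: the energy there lies 6.7 kcal/mol above the minimum at the product end of the path. For the whole step the calculation gives a reaction energy that comes to -22.6 kcal/mol in electronic energy between the minima at the two ends of the path at B3LYP-D3(BJ)/def2-SVP in the gas phase.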